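Look first at what sits on the reacting atoms in `N#Cc1cccc([N:6]=[N+:1]=[N-:4])c1.C[C:8]#[CH:5]>>C[c:8]1[n:4][n:1][n:6](-c2cccc(C#N)c2)[cH:5]1`. On the azide, N6 carries the benzene ring, and that ring bears the cyano group at the meta position. N1 stands in the middle of the azide, and N4 is its bare end. On the alkyne, C8 carries the methyl group and C5 carries a hydrogen. What has to happen? The bond N6-C5 forms, and the bond N4-C8 forms in the same step. Count the ring in the product and you find five atoms, three of them nitrogen. As drawn, from left to right, this step is a 1,3-dipolar cycloaddition of an azide to an alkyne.

Before any number, ask what a forecaster made of these structures. The forecaster reasoned that bending the linear azide and the linear alkyne toward the ring geometry would be the main cost of the climb. The forecaster expected a release of energy, since two pi bonds would be traded for two new sigma bonds.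

So how high is the climb? What follows is electronic energy at ωB97M-V/def2-TZVP on geometries from B3LYP-D3(BJ)/def2-SVP in the gas phase, with each barrier counted from the separated molecules, wherever nothing else is named. For the saddle point of this step, the calculation finds a barrier of 20.7 kcal/mol above the separated molecules, in electronic energy at ωB97M-V/def2-TZVP//B3LYP-D3(BJ)/def2-SVP in the gas phase. The blind forecast of 24.0 kcal/mol for the barrier in electronic energy above the separated molecules at ωB97M-V/def2-TZVP//B3LYP-D3(BJ)/def2-SVP in the gas phase was 3.3 kcal/mol too high.

Now keep the saddle point and change the kind of energy. Zero-point energy comes first, and you reach a barrier of 21.5 kcal/mol above the separated molecules, in electronic energy with zero-point energy at ωB97M-V/def2-TZVP//B3LYP-D3(BJ)/def2-SVP in the gas phase. Enthalpy is the next rung, with a barrier of 21.1 kcal/mol above the separated molecules, in enthalpy at ωB97M-V/def2-TZVP//B3LYP-D3(BJ)/def2-SVP in the gas phase. And free energy? There you meet a barrier of 31.8 kcal/mol above the separated molecules, in free energy (harmonic, 1 atm) at ωB97M-V/def2-TZVP//B3LYP-D3(BJ)/def2-SVP in the gas phase. Treat the low modes after Grimme and you have a barrier of 32.8 kcal/mol above the separated molecules, in free energy (low modes after Grimme, 1 atm) at ωB97M-V/def2-TZVP//B3LYP-D3(BJ)/def2-SVP in the gas phase. The standard state of a dissolved substance is the reference concentration at which its free energy is counted, every species taken at the same fixed molarity. Move to that reference and the harmonic treatment shows a barrier of 29.9 kcal/mol above the separated molecules, in free energy (harmonic, 1 M) at ωB97M-V/def2-TZVP//B3LYP-D3(BJ)/def2-SVP in the gas phase. With the low modes after Grimme on that reference, you arrive at a barrier of 30.9 kcal/mol above the separated molecules, in free energy (low modes after Grimme, 1 M) at ωB97M-V/def2-TZVP//B3LYP-D3(BJ)/def2-SVP in the gas phase. The barrier, counted from the separated molecules, rises by 10.2 kcal/mol when free energy (low modes after Grimme, 1 M) takes the place of electronic energy at B3LYP-D3(BJ)/def2-SVP in the gas phase.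

What happens if you hold the geometries and change the method? Level after level on the same structures (the saddle point and the minima on both sides, from B3LYP-D3(BJ)/def2-SVP), the barrier in electronic energy above the separated molecules in the gas phase reads 14.8 kcal/mol at B3LYP-D3(BJ)/def2-SVP, 18.0 kcal/mol at B3LYP-D3(BJ)/def2-TZVP, 14.8 kcal/mol at PBE0-D3(BJ)/def2-SVP and 20.7 kcal/mol at ωB97M-V/def2-TZVP. Set against B3LYP-D3(BJ)/def2-SVP, B3LYP-D3(BJ)/def2-TZVP//B3LYP-D3(BJ)/def2-SVP raises the barrier, counted from the separated molecules, by 3.2 kcal/mol; both barriers are in electronic energy in the gas phase. Set against B3LYP-D3(BJ)/def2-SVP, PBE0-D3(BJ)/def2-SVP//B3LYP-D3(BJ)/def2-SVP moves the barrier, counted from the separated molecules, by 0.0 kcal/mol: the two values count as about the same; both barriers are in electronic energy in the gas phase.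

Solvent comes last, one at a time. At B3LYP-D3(BJ)/def2-SVP, in electronic energy, a conductor-like polarizable continuum model of acetonitrile in place of the gas phase raises the barrier, counted from the separated molecules, by 2.1 kcal/mol. A second treatment of that solvent is next: at B3LYP-D3(BJ)/def2-SVP, in electronic energy, the SMD (solvation model based on density) continuum model of acetonitrile in place of the gas phase raises the barrier, counted from the separated molecules, by 1.1 kcal/mol. Now the other solvent. At B3LYP-D3(BJ)/def2-SVP, in electronic energy, a conductor-like polarizable continuum model of toluene in place of the gas phase raises the barrier, counted from the separated molecules, by 1.2 kcal/mol. Its second treatment completes the set: at B3LYP-D3(BJ)/def2-SVP, in electronic energy, the SMD (solvation model based on density) continuum model of toluene in place of the gas phase moves the barrier, counted from the separated molecules, by 0.0 kcal/mol: the two values count as about the same.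

Where does the step lead? The path ends with a -64.5 kcal/mol reaction energy between the minima at the two ends of the path, in electronic energy at B3LYP-D3(BJ)/def2-SVP in the gas phase. Its ends also show a -66.3 kcal/mol reaction energy between the minima at the two ends of the path, in electronic energy at ωB97M-V/def2-TZVP//B3LYP-D3(BJ)/def2-SVP in the gas phase. The two sides have a -70.7 kcal/mol reaction energy between the separate, relaxed molecules of the two sides, in electronic energy at ωB97M-V/def2-TZVP//B3LYP-D3(BJ)/def2-SVP in the gas phase. The blind forecast of -56.0 kcal/mol for the reaction energy in electronic energy between the separate, relaxed molecules of the two sides at ωB97M-V/def2-TZVP//B3LYP-D3(BJ)/def2-SVP in the gas phase was 14.7 kcal/mol too high.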